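Take the reaction as drawn, `CC(=O)[N-:7][N+:4](C)=[CH2:1].COC[CH:9]=[CH2:8]>>COC[C@H:9]1[N:7](C(C)=O)[N:4](C)[CH2:1][CH2:8]1`, and ask which bonds among C1, C8, N7 and C9 have to be made and broken. As drawn, from left to right, this step is a 1,3-dipolar cycloaddition of an azomethine imine to an alkene. What do you start from? One molecule has a core of three atoms: C1, N4 and N7. C1 is a methylene end, double-bonded to N4. N4 carries a methyl group and a positive formal charge. N7 is joined to N4 and carries an acetyl group and a negative formal charge. The other molecule is an alkene, with a methylene end at C8 and a methoxymethyl group at C9. Which bonds are new? C1-C8 forms, joining the two methylene ends. N7-C9 forms, joining the negatively charged nitrogen to the carbon that bears the methoxymethyl group. What gives way? C1-N4 drops to a single bond, and C8-C9 drops to a single bond. What do you end with? A neutral five-membered ring of C1, C8, C9, N7 and N4, with the two nitrogens side by side and C9 drawn as a stereocentre. A barrier is counted from the separated molecules; every structure stays as optimised in the gas phase; a solvent model changes the energy alone; all barriers rest on electronic energies from B3LYP-D3(BJ)/def2-SVP. The transition state computed for this step is the exo one; the endo one lies lower in energy. For this step a barrier of 5.4 kcal/mol in the gas phase stands beside one of 6.7 kcal/mol in a conductor-like polarizable continuum model of toluene; the shift with the change of medium is +1.3 kcal/mol. Taking the 222 counted steps of the class together, the median shift of the barrier is +1.6 kcal/mol; eight of ten lie between +0.8 kcal/mol and +2.6 kcal/mol; this step, itself counted, lies within that span. If a further step of this class is in question, to get the barrier in the conductor-like model of toluene, add 1.6 kcal/mol to the one in the gas phase; the margin on that is 1.0 kcal/mol, the farthest that the span runs from its median; the margin speaks of the shift alone and leaves open whether the continuum model is right; at 1.0 kcal/mol the margin is over half of the median's 1.6 kcal/mol: the rule says which way the barrier shifts rather than how far. With this step's own numbers the rule reads 5.4 kcal/mol plus 1.6 kcal/mol, or 7.0 kcal/mol; the calculation in the conductor-like model of toluene gives 6.7 kcal/mol; the gap, 0.3 kcal/mol, lies inside the margin; had nothing been added, 1.3 kcal/mol would lie between the two.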